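The question: in the step `C=[C:2]1[O:8][C:1](=O)[C@:4]1(C)C(=O)OCC>>C=[C:2]=[O:8].CCOC(=O)[C:4](C)=[C:1]=O`, which bonds change between which atoms, what does each fragment carry away, and how high is the barrier?

C4 bears a methyl group and an ethyl ester group, and its two remaining bonds run to C1 and C2, which makes it the quaternary stereocentre of `C=[C:2]1[O:8][C:1](=O)[C@:4]1(C)C(=O)OCC`. C2 next to it carries an exocyclic methylene end, joined by a double bond, and is also bonded to the ring oxygen O8. C1, the other neighbour of C4, is the lactone carbonyl carbon: it holds a carbonyl oxygen outside the ring and is bonded to O8. The ring of the reactant has four members, three carbons and one oxygen.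

The step drawn here, read from left to right, is a [2+2] cycloreversion of a 4-alkylidene beta-lactone to two ketenes.

Read around the ring, the atoms run C2, O8, C1, C4 and back to C2. That divides the ring into two pairs of neighbours, C2 with O8 and C1 with C4, and two ring bonds link one pair to the other. Those two bonds break: C4-C2 is lost, and C1-O8 is lost. C4-C1 rises to a double bond, and O8-C2 rises to a double bond. The methyl and ethyl ester groups on C4 and the methylene end on C2 stay as drawn.

In `C=[C:2]=[O:8]`, C2 is the middle carbon between the methylene end and O8, which is now a terminal oxygen. In `CCOC(=O)[C:4](C)=[C:1]=O`, C1 is the middle carbon between C4 and its oxygen, and C4, bearing three substituents, is no longer a stereocentre.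

Counted from the reactant at its lowest located minimum: electronic energies, gas phase, geometries from B3LYP-D3(BJ)/def2-SVP throughout.

At B3LYP/def2-SVP this step's barrier is 49.0 kcal/mol, at B3LYP-D3(BJ)/def2-SVP 47.2 kcal/mol: a move by -1.8 kcal/mol.

Over 42 steps of the class, computed alike, that change has a median of -1.3 kcal/mol; its middle eight tenths run from -1.9 kcal/mol to -1.0 kcal/mol: this step lies inside that span.

A next step of this class computed alike: its barrier at B3LYP/def2-SVP plus the class's median, give or take 0.6 kcal/mol, is what to expect at B3LYP-D3(BJ)/def2-SVP: it held in eight of ten or more of these steps.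

For this step too the sum came within the allowance: 47.7 kcal/mol, 0.5 kcal/mol from its barrier at B3LYP-D3(BJ)/def2-SVP; taken as it is, the barrier at B3LYP/def2-SVP misses that at B3LYP-D3(BJ)/def2-SVP by 1.8 kcal/mol; this step is one of the 42 steps counted.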